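`C[B:6](C)[O:9][C:7](c1cccc(F)c1)=[CH2:1].[CH2:5]=[O:2]`

Question: what does exchanging the 3-fluorophenyl group for a cyano group do to the barrier and the transition state of this addition to formaldehyde?

The single change sits on C7: the 3-fluorophenyl member reacts as `C[B:6](C)[O:9][C:7](c1cccc(F)c1)=[CH2:1].[CH2:5]=[O:2]>>C[B:6](C)[O:2][CH2:5][CH2:1][C:7](c1cccc(F)c1)=[O:9]`, and the cyano member starts from `[CH2:1]=[C:7](C#N)[O:9][B:6](C)C`, with nothing else changed. C7 itself gains or loses no bond as drawn, but it is joined to C1 and O9, and each of these two atoms is an end of a bond that forms or breaks. As drawn, C1-C5 and B6-O2 form, O9-B6 breaks, C7-O9 rises to a double bond, and C1-C7 and C5-O2 each drop to a single bond.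

What happens to the barrier, how far has each bond come at the transition state, and how does the charge lie on the reacting atoms? For the energies, what follows is electronic energy at ωB97M-V/def2-TZVP on geometries from B3LYP-D3(BJ)/def2-SVP in the gas phase wherever nothing else is named, with each barrier counted from the separated molecules. From the 3-fluorophenyl member to the cyano member the barrier in electronic energy above the separated molecules at ωB97M-V/def2-TZVP//B3LYP-D3(BJ)/def2-SVP in the gas phase goes up by 3.5 kcal/mol, from 0.2 kcal/mol to 3.7 kcal/mol.

Now the two transition states, where the charges are IAO charges and the bond orders are of Wiberg's kind, in the IAO basis, at B3LYP-D3(BJ)/def2-SVP. The transition state is early in both members, and the mean share of their change in bond order that the three forming and breaking bonds have made at the transition state of the 3-fluorophenyl member, 25%, is smaller than that at the transition state of the cyano member, 36%.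

Start at C1, a neighbour of C7, where C1-C5 forms. How does this bond stand beside B6-O2, the other new bond? B6-O2 is further along than C1-C5 at the transition state of the 3-fluorophenyl member, and at the transition state of the cyano member, B6-O2 is further along than C1-C5. Then comes O9-B6, the bond that breaks at the other neighbour of C7. At the transition state of the cyano member, O9-B6 is less advanced than B6-O2, and O9-B6 and C1-C5 are about equally far along at the transition state of the cyano member.

How evenly do the bonds change? The synchronicity at the transition state of the 3-fluorophenyl member, 0.68, is smaller than that at the transition state of the cyano member, 0.78.

Turning to the charges, C1 and C5 are the ends of the new carbon-carbon bond: the charge on C1 at the transition state of the 3-fluorophenyl member, -0.41 e, is more negative than that at the transition state of the cyano member, -0.38 e, and the charge on C5 at the transition state of the 3-fluorophenyl member, 0.14 e, is more positive than that at the transition state of the cyano member, 0.11 e. At the two ends of the new bond to boron, the charge on O2 at the transition state of the cyano member, -0.27 e, is more negative than that at the transition state of the 3-fluorophenyl member, -0.24 e, and the charge on B6 at the transition state of the 3-fluorophenyl member, 0.36 e, and that at the transition state of the cyano member, 0.35 e, are about the same.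

Where does the step end? The reaction energy in electronic energy between the separate, relaxed molecules of the two sides at ωB97M-V/def2-TZVP//B3LYP-D3(BJ)/def2-SVP in the gas phase for the 3-fluorophenyl member, -34.7 kcal/mol, is lower than that for the cyano member, -30.1 kcal/mol. A second pair of barriers comes from the calculation that supplied the geometries: the barrier in electronic energy above the separated molecules at B3LYP-D3(BJ)/def2-SVP in the gas phase for the cyano member, -1.0 kcal/mol, is higher than that for the 3-fluorophenyl member, -3.3 kcal/mol.

Back at the transition state, one atom remains: O9, the neighbour of C7 that holds the breaking bond. The charge on O9 at the transition state of the cyano member, -0.33 e, is more positive than that at the transition state of the 3-fluorophenyl member, -0.38 e.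

Does the charge on O9 at the transition state go along with the barrier here?

In this pair the lower barrier in electronic energy above the separated molecules at ωB97M-V/def2-TZVP//B3LYP-D3(BJ)/def2-SVP in the gas phase goes with the more negative charge on O9 at the transition state.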